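You have two reactions in front of you today, and they differ in one group. Take the dipole `O=C1CC[N+:7](=[CH2:4])[N-:2]1`. It is a five-membered ring with a carbonyl group and a methylene outside the ring. That methylene is C4, bonded to the positively charged N7, while N2 carries the negative charge beside the carbonyl carbon. Now the alkene `CNC(=O)[CH:5]=[CH2:9]`. C5 bears the methylcarbamoyl group and C9 is a bare methylene end. The partner in the other reaction is `C1CC1[CH:5]=[CH2:9]`, with a cyclopropyl group on C5 and the same dipole. What is changed, then? The group on C5, and C5 is an atom that gains a bond. Which bonds are at stake? The reaction as drawn, `O=C1CC[N+:7](=[CH2:4])[N-:2]1.CNC(=O)[CH:5]=[CH2:9]>>CNC(=O)[C@H:5]1[CH2:4][N:7]2CCC(=O)[N:2]2[CH2:9]1`, closes C4-C5 and N2-C9 in the same step. C4-N7 drops to a single bond, and C5-C9 drops to a single bond too.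

Here is what a forecaster expected from the structures alone. The forecaster reasoned that a conjugated carbonyl substituent would activate the alkene toward this dipole. The forecaster thought the cyclopropyl group would be a weak donor and would leave the alkene only mildly activated. A contact between the amide carbonyl and the cationic part of the dipole should add some stabilization. The forecaster expected the methylcarbamoyl member to have the lower barrier. The forecaster judged that the shared regiochemistry and the reactive dipole would keep the difference in check.

The level is ωB97M-V/def2-TZVP//B3LYP-D3(BJ)/def2-SVP in the gas phase, the energies are given in electronic energy and a barrier is counted from the separated molecules, unless something else is named. The blind forecast that the methylcarbamoyl member would have the lower barrier holds: the barrier in electronic energy above the separated molecules at ωB97M-V/def2-TZVP//B3LYP-D3(BJ)/def2-SVP in the gas phase for the methylcarbamoyl member, 3.5 kcal/mol, is lower than that for the cyclopropyl member, 12.2 kcal/mol. As for the size, the blind forecast of 4.0 kcal/mol for the gap by which the methylcarbamoyl member would lie below the other, both barriers taken in electronic energy above the separated molecules at ωB97M-V/def2-TZVP//B3LYP-D3(BJ)/def2-SVP in the gas phase, came out 4.7 kcal/mol too small. In the calculation, the barrier in electronic energy above the separated molecules at ωB97M-V/def2-TZVP//B3LYP-D3(BJ)/def2-SVP in the gas phase of the methylcarbamoyl member lies 8.7 kcal/mol below that of the cyclopropyl member.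

Now look at the two transition states. The group sits on C5. The bond to ask about next is C4-C5. C4-C5 at the transition state of the cyclopropyl member, 2.15 Å, is shorter than that bond at the transition state of the methylcarbamoyl member, 2.24 Å. To read that bond by its order, note that by bond order is meant the Wiberg bond order in the IAO basis, at B3LYP-D3(BJ)/def2-SVP. The share of its change in bond order that C4-C5 has made at the transition state of the methylcarbamoyl member, 34%, is smaller than that at the transition state of the cyclopropyl member, 41%.

Then N2-C9, at the methylene end of the alkene. N2-C9 at the transition state of the methylcarbamoyl member, 2.06 Å, is shorter than that bond at the transition state of the cyclopropyl member, 2.22 Å. Its order gives you the second reading: the share of its change in bond order that N2-C9 has made at the transition state of the cyclopropyl member, 33%, is smaller than that at the transition state of the methylcarbamoyl member, 40%.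

Where on the path does the saddle point sit? The transition state is early in both members. And where does the step end? The reaction energy in electronic energy between the separate, relaxed molecules of the two sides at ωB97M-V/def2-TZVP//B3LYP-D3(BJ)/def2-SVP in the gas phase for the cyclopropyl member, -44.5 kcal/mol, is higher than that for the methylcarbamoyl member, -46.0 kcal/mol. For you to compare with the barriers above, the barrier in electronic energy above the separated molecules at B3LYP-D3(BJ)/def2-SVP in the gas phase for the methylcarbamoyl member, -1.5 kcal/mol, is lower than that for the cyclopropyl member, 7.7 kcal/mol.

Which distance at the transition state goes with the lower barrier in this pair?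

In this pair the lower barrier in electronic energy above the separated molecules at ωB97M-V/def2-TZVP//B3LYP-D3(BJ)/def2-SVP in the gas phase goes with the shorter N2-C9 distance at the transition state.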